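The groups at the reacting atoms can be read off the reaction as drawn, `COC(=O)c1ccc([C@@H:9]2[CH:5]=[CH:1][S:3]2)cc1>>COC(=O)c1ccc(/[CH:9]=[CH:5]/[CH:1]=[S:3])cc1`. As drawn, from left to right, this step is a four-electron ring opening of a 2H-thiete. C9 carries one hydrogen and a benzene ring with a methyl ester group para to it, and it is the one stereocentre drawn in the reactant. The four-membered ring runs from S3 through C1 and C5 to C9 and back to S3, with its double bond between C1 and C5. C1 and C5 each carry one hydrogen, and S3 carries no substituent. The S3-C9 bond breaks. C5-C9 rises to a double bond, C1-C5 drops to a single bond, and S3-C1 rises to a double bond. The product is an open-chain thioaldehyde: the benzene ring now stands on a carbon-carbon double bond drawn trans, and the chain ends at C1, which bears one hydrogen and a terminal sulfur, S3. Gas phase, electronic energies, barriers from the reactant at its lowest located minimum; the geometries come from B3LYP-D3(BJ)/def2-SVP. From B3LYP/def2-SVP to B3LYP-D3(BJ)/def2-SVP this step's barrier goes from 14.5 kcal/mol to 15.2 kcal/mol: by +0.7 kcal/mol. Eight of ten of the 106 steps of its class computed alike show a move between -0.5 kcal/mol and +0.7 kcal/mol, with a median of +0.2 kcal/mol: this step lies at the upper edge of that span. The class's median move, +0.2 kcal/mol, is slight, and the allowance is what counts; on a next step computed alike the B3LYP/def2-SVP barrier and the class's median together estimate the barrier that B3LYP-D3(BJ)/def2-SVP would give, allowance 0.7 kcal/mol: for eight of ten or more of the counted steps the allowance was enough. By themselves this step's two barriers differ by 0.7 kcal/mol; the class's median added gives a sum of 14.7 kcal/mol, 0.5 kcal/mol away: within the allowance. This step is one of the 106 steps counted. With the geometries unchanged, a better level, ωB97M-V/def2-TZVP, gives this step a barrier of 22.9 kcal/mol.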